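Put the drawing on the board and read it from left to right: `CCC/[CH:3]=[CH:5]/[CH2:8][O:1][C:6]#[N:9]>>CCC[C@H:3]([CH:5]=[CH2:8])[N:9]=[C:6]=[O:1]`. What sits on the reacting atoms? At one end of the alkene, C3 carries a propyl chain and a hydrogen. The other alkene carbon, C5, carries a hydrogen and is joined to C8. C8 is a methylene carbon with two hydrogens, and it is bound to O1. O1 links C8 to C6, and C6 is the carbon of the cyano group, with N9 at its end. You will notice that O1, C6 and N9 bear no hydrogen and no substituent of any kind, and that the propyl chain is the one alkyl group in the reactant. On the right of the arrow stands the same set of atoms, joined up in a new order.

The step drawn here, read from left to right, is a [3,3]-sigmatropic rearrangement of an allylic cyanate or thiocyanate to an isocyanate or isothiocyanate.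

What changes between the two sides? Walk along the chain of reacting atoms: C3, C5, C8, O1, C6, N9. The new bond is N9-C3: the nitrogen of the cyano group ends up on the carbon that holds the propyl chain. The bond that is lost is O1-C8, and with it the oxygen leaves the methylene carbon. Around these two, the other bonds of the chain change their order. C5-C3 drops to a single bond, and C8-C5 rises to a double bond, which places the alkene at the end of the carbon chain. N9-C6 drops from a triple to a double bond, and C6-O1 rises to a double bond, which gives the isocyanate group, with C6 in the middle, bound to N9 and O1.

What do you find at the reacting atoms of the product? C3 now holds four different groups: the propyl chain, a hydrogen, the vinyl group made up of C5 and C8, and N9 of the isocyanate. C3 is drawn as a stereocentre, with one configuration shown. C5 keeps its hydrogen, and C8 is a terminal methylene carbon. At the saddle point the reacting atoms form a ring of six atoms: C3, C5, C8, O1, C6 and N9.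

Counted from the minimum at the reactant end of the path, the energies are electronic, at B3LYP-D3(BJ)/def2-SVP in the gas phase; how far a bond has come is measured by the share made of its change in Wiberg bond order from end to end of the path. 13.3 kcal/mol is the barrier, -27.5 kcal/mol the reaction energy. The saddle point in numbers: N9-C3 2.44 Å (bond order 0.17) and O1-C8 2.04 Å (bond order 0.34). On the mean the two forming and breaking bonds have come 39% of their way at the saddle point; the 162 steps of its class computed alike show a median of 38%, eight of ten between 34% and 41%: this step lies inside that span. These steps split at their median reaction energy, -29.8 kcal/mol: the more downhill half has its saddle points at a median of 36%, the other half at 40%: in this class the bonds have come less far at the saddle points of the more downhill steps; this step is of the less downhill half. Three classes computed alike, in the order of their median reaction energies, each with that median and with the median of how far the bonds have come at its saddle points: an epoxidation of an alkene by a peracid (the Prilezhaev reaction), 120 steps: -52.6 kcal/mol, 28%; this step's class, 162 steps: -29.8 kcal/mol, 38%; a [2+2] cycloreversion of a beta-lactone to a ketene and a carbonyl compound, 143 steps: +25.4 kcal/mol, 62%. A next step of this step's class has 4 points to allow for around the class's median: eight of ten or more of its steps keep within that; less far the more downhill that next step is.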